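`CCCN(CCC)[C@@H]1CCn2c(ccc2[C:3](C)=[O:5])C1.[RuH:6]<-1<-2<-3<-4<-5<-6(<-[cH]7[cH]5[c]4([cH]1[cH]2[c]73C)C(C)C)[O]CC[NH:1]6C`

A: The organic partner is a ketone: C3 carries a methyl group and O5, and it is bound to a pyrrole ring at the carbon next to the ring nitrogen. That nitrogen also belongs to a saturated six-membered ring bearing a dipropylamino group.

B: Here is the step: `CCCN(CCC)[C@@H]1CCn2c(ccc2[C:3](C)=[O:5])C1.[RuH:6]<-1<-2<-3<-4<-5<-6(<-[cH]7[cH]5[c]4([cH]1[cH]2[c]73C)C(C)C)[O]CC[NH:1]6C>>CCCN(CCC)[C@@H]1CCn2c(ccc2[C@H:3](C)[OH:5])C1.[Ru:6]<-1<-2<-3<-4<-56(<-[cH]7[cH]5[c]1(C(C)C)[cH]2[cH]3[c]47C)[O]CC[N:1]6C`

A: What happens here is the reduction of a carbonyl group by a ruthenium hydride and the amine bound beside it. What sits on the metal?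

B: At the start Ru6 bears cymene and an amino alkoxide. That ligand forms a five-membered ring with Ru6 through N1 and its oxygen, N1 holds H1 and a methyl group, and H6 sits on Ru6.

A: Behind geometries and energies stands OrbMol v2, which is a neural network potential. In the drawing C3-H6 and O5-H1 form, and Ru6-H6 and N1-H1 break. At the start and at the end the two molecules make up one complex.

B: The forecaster was given the structures, the type of step, the method and a remark on the start, and no number. The forecaster judged that the cymene ring and the alkoxide oxygen pushed electrons onto the metal and left H6 quite hydridic. It reasoned that the bound amine made H1 acidic and that H1 held O5 by a hydrogen bond at the start, leaving little reorganisation beyond the approach of H6 to C3. It saw the ketone as the poor partner, judging that the pyrrole nitrogen donated through the ring into the carbonyl group and that reduction gave this up. It expected the amido complex and the new hydroxyl group to recover only part of that cost, leaving the step uphill. It reasoned that the saddle point came fairly late for the hydride, with the proton lagging behind, and that the hydrogen bond to O5 offset the poorly stabilised charge separation. It judged that C3-H6 stayed well above a finished bond and that Ru6-H6 stretched only a little.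

A: What did the calculation find?

B: OrbMol v2 was fitted to ωB97M-V/def2-TZVPD, and a small network trained at that level on like steps corrected its electronic energies. Zero-point energy is missing from the electronic energies, while a hydrogen moves in this step. The scale is gas-phase electronic energy, from the starting form. The step passes through a saddle point 22.3 kcal/mol above the start. A single arrangement and conformer of the partners was followed, and a lower one is not ruled out. The step ends 9.5 kcal/mol above its start. The end complex faces a return barrier of 12.8 kcal/mol.

A: What does the saddle point look like?

B: C3-H6 is 1.22 Å in the transition state. At the saddle point Ru6-H6 stands at 1.91 Å. O5-H1 comes to 1.33 Å in the transition state. At the transition state N1-H1 comes to 1.19 Å. O5-C3 is 1.34 Å at the saddle point. Ru6-N1 is 2.11 Å at the saddle point. The angle Ru6-H6-C3 is 147° in the transition state. At the saddle point the angle N1-H1-O5 comes to 169°. The hydride still bridges metal and carbon at the transition state, nearer to carbon, while the proton is on the move. No bond lengths are given for the start and the end, as too few were checked. A stop on the way, at an ion pair in which only the hydride has moved, is not ruled out by this method, and it would mean a second saddle point.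

A: How did the forecast fare?

B: On the barrier the forecaster offered 12.0 kcal/mol, which is 10.3 kcal/mol too low. The forecast of 8.0 kcal/mol for end minus start was 1.5 kcal/mol too low. The guess of 1.50 Å for C3-H6 in the transition structure turned out 0.28 Å too long. The guess for Ru6-H6 at the saddle point, 1.76 Å, turned out 0.15 Å too short.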